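Start where nothing has yet changed: two separate molecules, `O=[C:4]=[CH:8]Cl` and `C1CO[CH:7]=[CH:2]C1`. What can be read off them as drawn? In the chlorinated partner, C4 carries a doubly bonded oxygen and is also doubly bonded to C8; C8 bears the chlorine and a hydrogen. The other partner is a six-membered ring holding one oxygen, and its one double bond lies between C7 and C2. C7 is the carbon attached to the ring oxygen. C2 is attached to a methylene carbon of the ring.

Now the far end: `O=[C:4]1[C@H:8](Cl)[C@H:2]2CCCO[C@@H:7]12`. Which connections are new there? C8-C2 forms and C4-C7 forms. C8-C4 drops to a single bond, and C7-C2 drops to a single bond. The atoms C4, C8, C2 and C7 now make up a four-membered ring, which shares an edge with the six-membered one, and the oxygen on C4 stays doubly bonded.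

A drawing settles nothing beyond that. Do the two new bonds close side by side, or one after the other? Where along the way does the energy peak, and how high? Is there a resting place between the ends?

Before any number can be trusted, its meaning has to be fixed. On the energies: barriers are counted from the complex of the two partners; unless something else is named they are given in electronic energy, in the gas phase, at B3LYP-D3(BJ)/def2-SVP. On the measure of bonding: the bond orders are of Wiberg's kind, in the IAO basis.

What has to be known at a point on the reactant side is how each pair of carbons stands, and at what price. In the calculation, 26% into the stretch of the path in which the bonds change, the electronic energy at B3LYP-D3(BJ)/def2-SVP in the gas phase stands at 21.5 kcal/mol above the complex of the two partners; C8-C2 is 2.66 Å long (bond order 0.08), C4-C7 is 2.00 Å long (0.30).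

Does the path pause anywhere? According to the computed profile, the path runs in one stage.

The next thing to ask is where the summit lies. Followed along the same coordinate, the transition state comes at 40% of the stretch of the path in which the bonds change. How much has to be paid there? The top of the profile corresponds to a 25.1 kcal/mol barrier in electronic energy above the complex of the two partners at B3LYP-D3(BJ)/def2-SVP in the gas phase. A sceptic asks whether a second method, applied to the same geometries, tells of another height; it returns a 28.3 kcal/mol barrier in electronic energy above the complex of the two partners at ωB97M-V/def2-TZVP//B3LYP-D3(BJ)/def2-SVP in the gas phase.

Beyond the summit the thing to look at is again the two carbon-carbon distances, each with its bond order, and the energy that goes with them. On the product side, 75% into the stretch of the path in which the bonds change, the electronic energy at B3LYP-D3(BJ)/def2-SVP in the gas phase stands at 16.4 kcal/mol above the complex of the two partners; C8-C2 is 2.15 Å long (bond order 0.64), C4-C7 is 1.56 Å long (0.86).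

That leaves the question of sequence, which deserves an answer drawn from the whole path and not from a pair of snapshots. Where does each new bond pass the midpoint of its own change? The analysis of the bond orders shows that C4-C7 reaches half of its change at 34% of the stretch of the path in which the bonds change, while C8-C2 reaches half of its change at 59% of that stretch. As for the sequence itself, along the path C4-C7 changes before C8-C2.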